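In `C[C:2](/[CH:8]=[C:9](/C1CCC1)[CH:7]=[CH2:5])=[C:4]=O>>C[C:2]1=[CH:8][C:9](C2CCC2)=[CH:7][CH2:5][C:4]1=O`, C4-C5 has to be made: what else is made or broken, and what barrier does the calculation give for the step?

The step drawn here, read from left to right, is a six-electron ring closure of a dienylketene to a cyclohexa-2,4-dienone.

Let us walk along the reactant's chain of carbons. C2 bears a methyl group and is the inner carbon of the ketene: it is doubly bonded to C4, and C4 is doubly bonded to oxygen. C2 is also singly bonded to C8, a carbon with one hydrogen, and C8 is doubly bonded to C9. C9 carries the cyclobutyl group and is singly bonded to C7. C7 has one hydrogen and is doubly bonded to C5, the methylene end of the chain. The chain therefore runs C4, C2, C8, C9, C7, C5, with the ketene carbon at one end and the methylene carbon at the other.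

The one bond that forms is C4-C5, and it closes the chain into a ring. No bond breaks outright. C4-C2 drops to a single bond, C8-C9 drops to a single bond, and C7-C5 drops to a single bond. C2-C8 rises to a double bond, and C9-C7 rises to a double bond.

What is new in the product is a six-membered ring of carbons, in which C4 is a ring carbonyl carbon and C5 is a methylene group. The methyl group stays on C2 and the cyclobutyl group stays on C9.

Geometries from B3LYP-D3(BJ)/def2-SVP; on them electronic energies in the gas phase, barriers from the reactant at its lowest located minimum. From B3LYP-D3(BJ)/def2-SVP to ωB97M-V/def2-TZVP this step's barrier goes from 9.6 kcal/mol to 12.9 kcal/mol: by +3.3 kcal/mol. The class's own record, 83 steps computed alike: a median move of +2.8 kcal/mol, eight of ten from +2.2 kcal/mol to +3.4 kcal/mol: this step lies inside that span. Add the class's median to a barrier at B3LYP-D3(BJ)/def2-SVP: in eight of ten or more of these steps the sum lay within 0.6 kcal/mol of the barrier at ωB97M-V/def2-TZVP; on a next step of the class allow for as much. This step's own sum, 12.4 kcal/mol, misses its barrier at ωB97M-V/def2-TZVP by 0.5 kcal/mol: within the allowance; taken as it is, the barrier at B3LYP-D3(BJ)/def2-SVP misses that at ωB97M-V/def2-TZVP by 3.3 kcal/mol; this step is itself among the 83 steps counted.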